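In the reaction `CC[C:9]1=[CH:5][CH:8]=[CH:7][C@@H:2]1[B:3](C)C>>CC[C@@:9]1([B:3](C)C)[CH:5]=[CH:8][CH:7]=[CH:2]1`, the dimethylboryl group sits on C2 and the ethyl group on the neighbouring ring carbon C9. As drawn, from left to right, this step is a [1,5]-sigmatropic shift of a boryl group around a cyclopentadiene ring. The reactant `CC[C:9]1=[CH:5][CH:8]=[CH:7][C@@H:2]1[B:3](C)C` has a ring of five carbons, taken in order C2, C7, C8, C5 and C9, and C2 is its one saturated member. C2 bears a hydrogen and the boron atom B3, and B3 is bonded to two methyl groups besides C2. With the hydrogen, the boron and two different ring neighbours, C2 is a stereocentre, and the reactant is drawn with a defined configuration there. C9 bears the ethyl group and no hydrogen, while C5, C8 and C7 bear one hydrogen each. The two ring double bonds of the reactant are C9-C5 and C8-C7, and the single bond C5-C8 joins them. In the step, B3-C2 breaks and a new bond B3-C9 forms, so the boron passes to the ring carbon that holds the ethyl group. Around the ring, C9-C5 drops to a single bond, as does C8-C7, and C5-C8 rises to a double bond, as does C2-C7. The product `CC[C:9]1([B:3](C)C)[CH:5]=[CH:8][CH:7]=[CH:2]1` is an isomer of the reactant, with C9 as the saturated ring member, bearing both the ethyl group and the dimethylboryl group. C2 now bears its hydrogen and a double bond. The two ring paths from C9 are identical as drawn, so C9 is no stereocentre. Both barriers are electronic energies in the gas phase, counted from the reactant at its lowest located minimum, on geometries from B3LYP-D3(BJ)/def2-SVP. +0.8 kcal/mol: by so much this step's barrier moves from B3LYP-D3(BJ)/def2-SVP, 7.5 kcal/mol, to B3LYP-D3(BJ)/def2-TZVP, 8.3 kcal/mol. That move has a median of +0.7 kcal/mol in its class (44 steps computed alike) and runs from +0.3 kcal/mol to +0.8 kcal/mol in eight of ten: this step lies at the upper edge of that span. For a next step of this class computed alike: add the class's median to the barrier at B3LYP-D3(BJ)/def2-SVP and allow for 0.4 kcal/mol: in eight of ten or more of these steps the sum lay that near the barrier at B3LYP-D3(BJ)/def2-TZVP. On this step itself 7.5 kcal/mol with the median added gives 8.2 kcal/mol, 0.1 kcal/mol from the 8.3 kcal/mol at B3LYP-D3(BJ)/def2-TZVP: within that allowance; without the median added the miss is 0.8 kcal/mol; this step is one of the 44 steps counted.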